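`CC[B:9](CC)[CH2:5][C:6](c1ccncc1)=[O:7]>>CC[B:9](CC)[O:7][C:6](c1ccncc1)=[CH2:5]`

`CC[B:9](CC)[CH2:5][C:6](COC(C)=O)=[O:7]>>CC[B:9](CC)[O:7][C:6](COC(C)=O)=[CH2:5]`

Read from left to right, both reactions drawn here are of one class: each is a 1,3-shift of boron from carbon to oxygen in an alpha-boryl ketone.

Both reactants share one reacting core: boron B9, which bears two ethyl groups, is bonded to the methylene carbon C5, and C5 is bonded to the carbonyl carbon C6, which is double-bonded to oxygen O7. In both reactions B9-O7 forms and B9-C5 breaks, while the two ethyl groups stay on B9. C5-C6 rises to a double bond and C6-O7 drops to a single bond. The one group that is changed is the third substituent on C6. In the 4-pyridyl member it is a pyridine ring, attached to C6 through the ring carbon para to the ring nitrogen. In the acetoxymethyl member it is a methylene carbon bearing an acetate ester through the ester's single-bonded oxygen. C6 is the atom between C5 and O7, and as drawn it forms and breaks no bond of its own, so the changed group stands directly next to both atoms that change their partner boron. Each product is a diethylboron enolate: C6 carries O7, the terminal methylene C5 and the group of its member, and O7 is bonded to B9.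

The level and the medium stay the same throughout: B3LYP-D3(BJ)/def2-SVP, in the gas phase; which barrier is the lower is said only for gaps over 1.0 kcal/mol; both kinds of energy are computed on one set of geometries, optimised at B3LYP-D3(BJ)/def2-SVP, with the harmonic frequencies from there; for either member a barrier is the height above the reactant at its lowest located minimum; 298.15 K and 1 atm, ideal gas, are the conditions of the free energies.

In electronic energy the barrier is 9.0 kcal/mol for the 4-pyridyl member and 14.0 kcal/mol for the acetoxymethyl member; the 4-pyridyl member's is the lower by 5.0 kcal/mol.

The 4-pyridyl member's barrier stands at 11.0 kcal/mol and the acetoxymethyl member's at 13.6 kcal/mol in free energy; the gap is 2.6 kcal/mol, and the lower barrier is the 4-pyridyl member's.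

The barriers move by +2.0 kcal/mol for the 4-pyridyl member and by -0.4 kcal/mol for the acetoxymethyl member between electronic energy and free energy; with its sign, as the acetoxymethyl member's barrier less the 4-pyridyl member's, the gap reads +5.0 kcal/mol and then +2.6 kcal/mol: a move of 2.4 kcal/mol.

Across 30 counted pairs of 35 reactions in this class, the same change of the kind of energy moves a barrier by 1.4 kcal/mol in the median and a pair's gap by 1.0 kcal/mol, sizes without sign; eight of ten gaps move by 2.0 kcal/mol or less; where the gap is called in electronic energy, in 23 pairs, the order holds in free energy in 19, turns in none and is too close to call in 4; the class's count takes in this pair too.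

With a further pair of the class in view, the gap in free energy is estimated as the gap in electronic energy, plus or minus 2.0 kcal/mol in eight cases of ten; the barriers themselves move somewhat further: 1.4 kcal/mol in the median against 1.0 kcal/mol, less than twice as far; none of these numbers says how accurate the harmonic treatment is.

Here the gap moves by 2.4 kcal/mol, which is beyond the allowance of 2.0 kcal/mol; the pair's order holds: the 4-pyridyl member has the lower barrier in electronic energy and in free energy.

How often such an estimate holds was counted on some computed cases of the class; for further cases it may hold less often.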